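A: Read the groups off the drawing: `C[C:2](=O)[O:8]/[C:3](C)=[CH:5]\[C:7](C)=[N:6]\c1ccco1>>C[C:2](=O)[N:6](c1ccco1)/[C:7](C)=[CH:5]\[C:3](C)=[O:8]`. On the left, C2 is the carbonyl carbon of an acetyl group, and that carbon is bonded to O8. O8 stands on C3, which carries a methyl group and a double bond to C5.

B: And at the other end of the chain?

A: C5 bears one hydrogen and is joined by a single bond to C7. C7 carries another methyl group and a double bond to N6. N6 bears the furan ring, through the ring carbon next to the ring oxygen.

B: Which atoms lie between O8 and N6?

A: Three carbons: C3, C5 and C7. The furan ring stays unchanged as drawn, and it takes no part in the list of changing bonds.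

B: What has happened on the right?

A: C2 sits on N6. N6-C2 forms and O8-C2 breaks in the same step, so one bond forms and one breaks.

B: And the double bonds of the chain?

A: They change places. C7-C5 rises to a double bond, and C3-O8 rises to a double bond. N6-C7 drops to a single bond, and C5-C3 drops to a single bond.

B: What does that leave on each end?

A: N6 carries three carbons and no hydrogen: C2, C7 and the furan ring carbon. C3 now forms a ketone with O8, and with its methyl group it makes a new acetyl group on C5.

B: How high is the barrier for this transfer?

A: Energies are electronic, at B3LYP-D3(BJ)/def2-SVP; the barrier is counted from the minimum at the reactant end of the path; each number in a solvent rests on single points at the gas-phase geometries and is set against the gas phase; 0.5 kcal/mol or less counts as about the same. The calculation finds a barrier of 10.4 kcal/mol in the gas phase.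

B: C2 keeps its methyl group and its carbonyl oxygen on both sides.

A: In the conductor-like model acetonitrile lowers the barrier by 0.8 kcal/mol and toluene lowers it by 0.4 kcal/mol: the second counts as about the same as in the gas phase.

B: In SMD acetonitrile lowers the barrier by 0.8 kcal/mol and toluene lowers it by 0.7 kcal/mol.

A: The conductor-like model and SMD lie within 0.5 kcal/mol of each other in the barrier, for each solvent.

B: The charges are IAO charges.

A: The labelled atoms are the acetyl carbon C2 and the chain O8, C3, C5, C7 and N6, and the bonds that change at them are N6-C2, O8-C2, C7-C5, C3-O8, N6-C7 and C5-C3.

B: Signs aside, the labelled atoms bear 0.12 e more charge at the transition state than at the reactant end of the path.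

A: In every 100 steps computed alike whose labelled atoms bear over 0.10 e more charge, signs aside, at the transition state, acetonitrile in the conductor-like model lowers the barrier in 64, raises it in 16 and leaves it about the same in 20: this step belongs to the 64 with the lower barrier; in SMD acetonitrile lowers this step's barrier.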